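Groups at the reacting atoms, read straight off the drawing: `CC(=O)[N-:7][N+:6](C)=[CH2:9].N#C[CH:8]=[CH2:2]>>CC(=O)[N:7]1[N:6](C)[CH2:9][CH2:2][C@H:8]1C#N`. On the left, N7 carries an acetyl group and a formal negative charge. N6, bonded to it, carries a methyl group and a formal positive charge, and its double bond runs out to C9, a bare methylene end. In the alkene, C8 bears the cyano group and one hydrogen, while C2 is a bare methylene end with two hydrogens.

The step drawn here, read from left to right, is a 1,3-dipolar cycloaddition of an azomethine imine to an alkene.

The two molecules on the left are the azomethine imine `[CH2:9]=[N+:6](C)[N-:7]C(C)=O` and the alkene `[CH2:2]=[CH:8]C#N`; the one molecule on the right is `CC(=O)[N:7]1[C@H:8](C#N)[CH2:2][CH2:9][N:6]1C`. Two bonds form. C9-C2 joins the methylene end of the azomethine imine to the methylene end of the alkene. N7-C8 joins the acetyl-bearing nitrogen to the carbon bearing the cyano group. C9-N6 drops to a single bond, and C2-C8 drops to a single bond. No bond is drawn as breaking outright. The product has a five-membered ring with its two nitrogens adjacent. Both formal charges are gone on the right: N7 and N6 are neutral as drawn. C8 is drawn as a stereocentre with a defined configuration, a feature absent at every atom on the left.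

The class is one in which two molecules become one; everything here is at B3LYP-D3(BJ)/def2-SVP in the gas phase, the geometries and harmonic frequencies too; for both reaction energies the reactant side's energy is taken off the product side's: a difference between the separate, relaxed molecules of the two sides. The correction of this step is +4.6 kcal/mol: its reaction energy is -42.1 kcal/mol in electronic energy and -37.5 kcal/mol with zero-point energy. Joining two molecules into one turns part of their free motion into vibrations; each vibration holds zero-point energy even at absolute zero, and the product side carries more of that energy. Leaving the class aside and counting all 22,029 computed steps in which two molecules become one, none larger than 28 non-hydrogen atoms, the median of the corrections is +4.5 kcal/mol and four in five fall between +3.4 kcal/mol and +5.6 kcal/mol; for a step whose class is not counted, that gives: electronic reaction energy plus 4.5 kcal/mol, margin 1.1 kcal/mol. That count is mostly of cycloadditions, though, and a whole class of any kind can lie outside its margin. For the 238 steps counted in this class alone the correction has a median of +4.7 kcal/mol and spans +4.3 kcal/mol to +5.1 kcal/mol in four cases of five; this step's own correction lies inside that range. The finer rule puts the reaction energy with zero-point energy of a further step of the class at its electronic reaction energy plus 4.7 kcal/mol, margin 0.4 kcal/mol (how far that range reaches from its median); both margins are on the correction between the two kinds of energy, neither on the level's own error. The coarser rule, worked on this step, gives -37.6 kcal/mol where the calculation has -37.5 kcal/mol: 0.1 kcal/mol apart, inside the coarser rule's margin of 1.1 kcal/mol. By the class's median, -42.1 kcal/mol plus 4.7 kcal/mol, the estimate for this step is -37.4 kcal/mol: a gap of 0.1 kcal/mol to the computed -37.5 kcal/mol, inside the class's margin of 0.4 kcal/mol; here the two rules come equally near.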